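Student: What happens when `[H]/N=[C:2](\[N:3]=[CH2:5])[C:9](=C)C` falls apart into `C=CC` and `[CH-]=[N+]=C=N`, and how high is the climb?

Tutor: Let us begin with what somebody thinks who sees only the drawings. The forecaster thought of a hydrogen shift joined to a fragmentation in one cyclic event. It reasoned that H5 would have to cross a small ring of atoms at an awkward angle. The forecaster judged that the link between the two trigonal carbons would be costly to cut, since conjugation between the two parts of the molecule should strengthen it. The forecaster argued above all that a product with separated formal charges and a carbanionic carbon should lie high in energy. From such an energy balance it inferred that the transition state should be late. The forecaster pictured H5 as having travelled a good part of its way by then, so that the old bond to C5 should be considerably stretched and the new bond to C9 should be close to its final length. The barrier was expected to lie above that of an ordinary hydrogen-shift fragmentation through a roomier ring.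

Now read the drawings yourself before any number comes in. In `[H]/N=[C:2](\[N:3]=[CH2:5])[C:9](=C)C` the atom H5 sits on the terminal methylene carbon C5, which is doubly bonded to N3. N3 is bonded to C2, and C2 carries the isopropenyl group through C9. In the step, C5-H5 breaks, C9-H5 forms, and C2-C9 breaks. What remains of the nitrogen part is `N=[C:2]=[N+:3]=[CH-:5]`, drawn with a positive formal charge on N3 and a negative one on C5. The hydrocarbon part is `C=[CH:9]C`.

Start with the geometry, and with the new bond to hydrogen. The optimised saddle point has C9-H5 measuring 1.14 Å at the transition state, against C9-H5 measuring 1.10 Å at the product end of the path. On that distance, the blind forecast of 1.30 Å for C9-H5 at the transition state is 0.16 Å longer than the calculated value.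

Next comes the bond that H5 leaves. It starts as C5-H5 measuring 1.11 Å at the reactant end of the path, and the saddle point shows C5-H5 measuring 1.91 Å at the transition state. The forecast of 1.50 Å for C5-H5 is 0.41 Å shorter than the calculated value.

The third bond is the carbon-carbon link. The calculation finds C2-C9 measuring 1.50 Å at the reactant end of the path and then C2-C9 measuring 2.03 Å at the transition state.

How far has each bond come in electronic terms? A word on the terms: by bond order is meant the Wiberg bond order in the IAO basis, by charge the IAO charge, at B3LYP-D3(BJ)/def2-SVP. For the two bonds to hydrogen, C9-H5 has covered 85% of the way to its product bond order at the transition state, and C5-H5 has covered 85% of the way to its product bond order. For the carbon-carbon link, C2-C9 has covered 64% of the way to its product bond order. In sequence, along the path C9-H5 changes before C2-C9, and the path has a single stage. The vibration that carries the molecule over the top appears as a single imaginary frequency of 399i cm-1, and of the stretching of the three forming and breaking bonds in the imaginary mode, C2-C9 makes up 73%. For the whole set, on average the three forming and breaking bonds stand at 78% of their change in bond order at the transition state. As to where the saddle point stands on the way, the blind forecast that the transition state would be late holds: the saddle point is late.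

Only now do we need energies, and a convention for them: barriers are counted from the minimum at the reactant end of the path; unless something else is named they are given in electronic energy, in the gas phase, at ωB97M-V/def2-TZVP//B3LYP-D3(BJ)/def2-SVP. Between the two ends, the computed path has a reaction energy in electronic energy between the minima at the two ends of the path at ωB97M-V/def2-TZVP//B3LYP-D3(BJ)/def2-SVP in the gas phase that comes to 69.0 kcal/mol. For the climb itself, keeping the structures of the saddle point and of the minima on both sides as B3LYP-D3(BJ)/def2-SVP gave them, the barrier in electronic energy above the minimum at the reactant end of the path in the gas phase is 79.3 kcal/mol at B3LYP-D3(BJ)/def2-SVP, 85.9 kcal/mol at M06-2X/def2-TZVP and 87.0 kcal/mol at ωB97M-V/def2-TZVP. Concerning this last figure, the blind forecast of 56.0 kcal/mol for the barrier in electronic energy above the minimum at the reactant end of the path at ωB97M-V/def2-TZVP//B3LYP-D3(BJ)/def2-SVP in the gas phase lies 31.0 kcal/mol under the calculated value.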